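Let's put the step on the board: `CCC[C:6]#[N+:7][S-:3].C1C[C:1](=[O:8])C1>>CCC[C:6]1=[N:7][S:3][C:1]2(CCC2)[O:8]1`. On the left-hand molecule, C6 carries a propyl chain and is joined by a triple bond to N7, and N7 carries S3. The formal plus stands on N7 and the formal minus on S3. On the other molecule, the carbonyl carbon C1 belongs to a four-membered carbon ring, with a ring methylene group on either side of it and O8 as its carbonyl oxygen.

Two bonds form, C6-O8 and S3-C1, and O8-C1 drops to a single bond. C6-N7 is drawn triple on the left of the arrow and double on the right. The product holds a five-membered ring of C6, N7, S3, C1 and O8, and C1 is shared with the four-membered ring. As drawn, from left to right, this step is a 1,3-dipolar cycloaddition of a nitrile sulfide to a carbonyl group.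

The saddle point and the minima on both sides were optimised at B3LYP-D3(BJ)/def2-SVP, and every other level is a single point on those structures. How high is the barrier, and how far does the number differ from level to level? Here the level is B3LYP-D3(BJ)/def2-SVP in the gas phase, energies are told in electronic energy and a barrier is measured from the separated molecules, save where something else is named. For the level of the geometry, the calculation finds a 3.2 kcal/mol barrier above the separated molecules, in electronic energy at B3LYP-D3(BJ)/def2-SVP in the gas phase.

Now the single points. We start our list with a 12.1 kcal/mol barrier above the separated molecules, in electronic energy at B3LYP/6-31G(d)//B3LYP-D3(BJ)/def2-SVP in the gas phase. Beside it we write a 5.0 kcal/mol barrier above the separated molecules, in electronic energy at PBE0-D3(BJ)/def2-TZVP//B3LYP-D3(BJ)/def2-SVP in the gas phase. Then comes a 6.9 kcal/mol barrier above the separated molecules, in electronic energy at M06-2X/6-311+G(d,p)//B3LYP-D3(BJ)/def2-SVP in the gas phase. The next line carries a 7.8 kcal/mol barrier above the separated molecules, in electronic energy at M06-2X/def2-TZVP//B3LYP-D3(BJ)/def2-SVP in the gas phase. Our list closes with a 6.5 kcal/mol barrier above the separated molecules, in electronic energy at ωB97X-D/def2-SVP//B3LYP-D3(BJ)/def2-SVP in the gas phase.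

What about the two ends of the arrow? We begin with a reaction energy that comes to -31.3 kcal/mol between the separate, relaxed molecules of the two sides, in electronic energy at B3LYP-D3(BJ)/def2-SVP in the gas phase. The first single point brings a reaction energy that comes to -23.5 kcal/mol between the separate, relaxed molecules of the two sides, in electronic energy at B3LYP/6-31G(d)//B3LYP-D3(BJ)/def2-SVP in the gas phase. Beside it stands a reaction energy that comes to -37.1 kcal/mol between the separate, relaxed molecules of the two sides, in electronic energy at PBE0-D3(BJ)/def2-TZVP//B3LYP-D3(BJ)/def2-SVP in the gas phase. Then we have a reaction energy that comes to -33.4 kcal/mol between the separate, relaxed molecules of the two sides, in electronic energy at M06-2X/6-311+G(d,p)//B3LYP-D3(BJ)/def2-SVP in the gas phase. The next line carries a reaction energy that comes to -33.6 kcal/mol between the separate, relaxed molecules of the two sides, in electronic energy at M06-2X/def2-TZVP//B3LYP-D3(BJ)/def2-SVP in the gas phase. Our list closes with a reaction energy that comes to -35.9 kcal/mol between the separate, relaxed molecules of the two sides, in electronic energy at ωB97X-D/def2-SVP//B3LYP-D3(BJ)/def2-SVP in the gas phase.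

How large is each shift in the barrier, taken in the order of our list? With B3LYP-D3(BJ)/def2-SVP as the reference, B3LYP/6-31G(d)//B3LYP-D3(BJ)/def2-SVP gives a barrier, counted from the separated molecules, that is 8.9 kcal/mol higher, in electronic energy in the gas phase. Next, with B3LYP-D3(BJ)/def2-SVP as the reference, PBE0-D3(BJ)/def2-TZVP//B3LYP-D3(BJ)/def2-SVP gives a barrier, counted from the separated molecules, that is 1.8 kcal/mol higher, in electronic energy in the gas phase. Then, with B3LYP-D3(BJ)/def2-SVP as the reference, M06-2X/6-311+G(d,p)//B3LYP-D3(BJ)/def2-SVP gives a barrier, counted from the separated molecules, that is 3.7 kcal/mol higher, in electronic energy in the gas phase. After that, with B3LYP-D3(BJ)/def2-SVP as the reference, M06-2X/def2-TZVP//B3LYP-D3(BJ)/def2-SVP gives a barrier, counted from the separated molecules, that is 4.6 kcal/mol higher, in electronic energy in the gas phase. And to close our list, with B3LYP-D3(BJ)/def2-SVP as the reference, ωB97X-D/def2-SVP//B3LYP-D3(BJ)/def2-SVP gives a barrier, counted from the separated molecules, that is 3.3 kcal/mol higher, in electronic energy in the gas phase.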